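`[CH3:9][OH:5].C[C:3](C)=[N:7]c1c(F)c(F)c(F)c(F)c1F>>[CH2:9]=[O:5].C[CH:3](C)[NH:7]c1c(F)c(F)c(F)c(F)c1F`

`[CH3:9][OH:5].CC(C)[N:7]=[C:3](C)C>>[CH2:9]=[O:5].CC(C)[NH:7][CH:3](C)C`

The two reactions drawn here belong to one class: read from left to right, each is an uncatalysed transfer of two hydrogens from an alcohol to an imine.

Both reactions start from the same alcohol, methanol, and both use an imine whose carbon C3 carries two methyl groups and a double bond to the nitrogen N7. Methanol supplies the two hydrogens that move: H9 sits on its carbon C9 and H5 on its oxygen O5. The pentafluorophenyl member and the isopropyl member share one bond story as drawn. H9-C9 breaks, and H9 ends up on the imine carbon, where H9-C3 forms. O5-H5 breaks, and H5 ends up on the imine nitrogen, where H5-N7 forms. On the alcohol side, C9-O5 rises to a double bond. On the imine side, C3-N7 drops to a single bond.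

The one group that changes is the group on N7. In the pentafluorophenyl member it is a benzene ring carrying five fluorines, joined to N7 through its sixth ring carbon. In the isopropyl member it is an isopropyl group, joined to N7 through the carbon that bears two methyl groups. Either way, the group stands directly on an atom that gains a bond, and no bond inside the group is made or broken.

One product is formaldehyde, built from C9 and O5, in both reactions. The other is a secondary amine with the former H5 on N7 and an isopropyl group, now with the former H9 on C3, also on N7. Its remaining group on nitrogen is the pentafluorophenyl ring in the pentafluorophenyl member and a second isopropyl group in the isopropyl member.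

At 1.0 kcal/mol or less a gap counts as too close to call; either member's barrier starts from the separated molecules; both kinds of energy are computed on one set of geometries, optimised at B3LYP-D3(BJ)/def2-SVP, with the harmonic frequencies from there; all barriers here come from one level, B3LYP-D3(BJ)/def2-SVP, in the gas phase; the free energies are for 298.15 K, each molecule taken as an ideal gas at 1 atm; the free energy, unlike the electronic energy, counts that two separate molecules give up free motion to reach one saddle point.

In electronic energy, the pentafluorophenyl member has a barrier of 23.5 kcal/mol and the isopropyl member one of 17.8 kcal/mol; between the two lies a gap of 5.7 kcal/mol, the isopropyl member being the lower.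

For the pentafluorophenyl member the barrier in free energy is 34.4 kcal/mol, for the isopropyl member it is 31.7 kcal/mol; the gap is 2.7 kcal/mol, and the lower barrier is the isopropyl member's.

From electronic energy to free energy the pentafluorophenyl member's barrier moves by +10.9 kcal/mol and the isopropyl member's by +13.9 kcal/mol; the gap, the isopropyl member's barrier less the pentafluorophenyl member's, goes from -5.7 kcal/mol to -2.7 kcal/mol: a move of 3.0 kcal/mol.

For the 192 pairs counted in this class, which 189 reactions make up, 10.4 kcal/mol is the median size of a barrier's move and 0.4 kcal/mol that of a gap's; eight of ten gaps move by 1.0 kcal/mol or less; where the gap is called in electronic energy, in 103 pairs, the order holds in free energy in 88, turns in none and is too close to call in 15; the class's count takes in this pair too.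

Turning to a further pair of the class, carry the gap over from electronic energy to free energy unchanged and allow 1.0 kcal/mol, which covers eight cases of ten; a barrier by itself moves by 10.4 kcal/mol in the median, at least twice as far as a gap (0.4 kcal/mol); these numbers are on the change of the kind of energy alone, not on how true the harmonic treatment is.

With 3.0 kcal/mol, the move of this pair's gap lies beyond the allowance of 1.0 kcal/mol; the pair's order holds: the isopropyl member has the lower barrier in electronic energy and in free energy.

How often such an estimate holds was counted on some computed cases of the class; for further cases it may hold less often.

Outside that comparison, on the same geometries, the more reliable ωB97M-V/def2-TZVP gives electronic barriers of 34.8 kcal/mol for the pentafluorophenyl member and 28.6 kcal/mol for the isopropyl member.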